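The bonds to be made and broken can be read off the labelled reaction `Fc1ccccc1-c1cccc[n:8]1.C[C:7](=[O:6])[O:9][OH:5]>>Fc1ccccc1-c1cccc[n+:8]1[O-:5].C[C:7]([OH:6])=[O:9]`: N8-O5 and H5-O6 form, O5-H5 and O5-O9 break. The step drawn here, read from left to right, is an oxidation of a pyridine at nitrogen to its N-oxide by a peracid. The pyridine `Fc1ccccc1-c1cccc[n:8]1` is a six-membered ring in which N8 is bonded to two ring carbons and to no other atom. One of those two carbons bears a phenyl ring through a carbon-carbon single bond, and that phenyl ring carries fluorine on the carbon next to the point of attachment. The peracid `C[C:7](=[O:6])[O:9][OH:5]` is peracetic acid. Its C7 bears a methyl group, is double-bonded to O6 and is single-bonded to O9. O9 is joined to O5 through the peroxide link, and O5 carries H5. O5 is the oxygen that passes to the ring: it gives up its bonds to H5 and to O9 and forms N8-O5. H5 passes to O6, an oxygen of the same molecule. At C7 the drawing changes as well: C7-O6 drops to a single bond and O9-C7 rises to a double bond. What is new in `[O-:5][n+:8]1ccccc1-c1ccccc1F` is the single bond N8-O5, with a formal positive charge on N8 and a formal negative charge on O5. The second product is acetic acid `C[C:7](=[O:9])[OH:6]`, in which O6 bears the former H5 and O9 is the carbonyl oxygen. Electronic energies in the gas phase, barriers from the separated molecules; both levels on geometries from B3LYP-D3(BJ)/def2-SVP. This step's barrier reads 26.5 kcal/mol at M06-2X/def2-TZVP and 22.5 kcal/mol at ωB97M-V/def2-TZVP, a move by -4.0 kcal/mol. In its class 58 steps are computed alike, median move -3.8 kcal/mol; the middle eight tenths reach from -4.0 kcal/mol to -3.6 kcal/mol: this step lies at the lower edge of that span. The class's median added to the barrier at M06-2X/def2-TZVP estimates the barrier at ωB97M-V/def2-TZVP for a next step computed alike, 0.2 kcal/mol being the allowance: no fewer than eight of ten counted steps lay within the allowance. Left as they are, this step's two barriers are 4.0 kcal/mol apart; adding the median gives 22.7 kcal/mol and leaves 0.2 kcal/mol: within the allowance. This step belongs to the 58 steps counted.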